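How does this aryl azide add to this alkyne, and which way round has the lower barrier?

Start with what the drawing gives you. The azide is `[N-:5]=[N+:7]=[N:4]c1ccc(C(F)(F)F)cc1` and the alkyne is `[CH:8]#[C:9]c1ccncc1`. In the azide chain, N4 carries the benzene ring, and that ring has the trifluoromethyl group at the position opposite N4. N7 sits in the middle of the chain, and N5 is the terminal nitrogen, with no group on it. In the alkyne, C9 carries the pyridine ring, and C8 carries only a hydrogen. Each partner therefore has one reacting end with a ring on it and one end without.

Two bonds form, and there are two ways to pair the ends. One way is drawn as `FC(F)(F)c1ccc([N:4]=[N+:7]=[N-:5])cc1.c1cc([C:9]#[CH:8])ccn1>>FC(F)(F)c1ccc(-[n:4]2[n:7][n:5][cH:8][c:9]2-c2ccncc2)cc1`. Here N4 bonds to C9 and N5 bonds to C8, and the two ring-bearing atoms end up as neighbours in the new five-membered ring. This is the substituted carbon at substituted nitrogen path. The other way is drawn as `FC(F)(F)c1ccc([N:4]=[N+:7]=[N-:5])cc1.c1cc([C:9]#[CH:8])ccn1>>FC(F)(F)c1ccc(-[n:4]2[n:7][n:5][c:9](-c3ccncc3)[cH:8]2)cc1`. Here N4 bonds to C8 and N5 bonds to C9, and C8 stands between the two ring-bearing atoms in the new ring. This is the substituted carbon at terminal nitrogen path.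

What might one guess from the structures alone? The forecaster reasoned, mistakenly, that the filled azide orbital would be concentrated on N5 and the empty one on N4; in an azide the filled orbital is larger on the substituted nitrogen and the empty one on the terminal nitrogen. It reasoned that the alkyne would have both of its orbitals largest on C8, so the two orbital pairings would pull in opposite directions. The forecaster thought that the trifluoromethyl group would lower both azide orbitals and, on that mistaken picture of the azide, shift the weight toward N4 bonding to C8. The forecaster thought that the pyridine ring would partly counteract this. The forecaster reasoned that the aryl ring on N4 and the pyridine ring on C9 would have to approach each other across the forming N4-C9 bond. The forecaster expected that the path forming N4-C8 and N5-C9 would have the lower barrier. It guessed a figure for the gap as well.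

Now to the calculation. Unless something else is named, an energy here is an electronic energy at ωB97M-V/def2-TZVP on geometries from B3LYP-D3(BJ)/def2-SVP in the gas phase, and a barrier is counted from the separated molecules. On the order of the two barriers, the blind forecast that the substituted carbon at terminal nitrogen path would have the lower barrier does not hold: the barrier in electronic energy above the separated molecules at ωB97M-V/def2-TZVP//B3LYP-D3(BJ)/def2-SVP in the gas phase on the substituted carbon at substituted nitrogen path, 18.1 kcal/mol, is lower than that on the substituted carbon at terminal nitrogen path, 20.6 kcal/mol. The blind forecast of 1.2 kcal/mol for the gap by which the substituted carbon at terminal nitrogen path would lie below the other, both barriers taken in electronic energy above the separated molecules at ωB97M-V/def2-TZVP//B3LYP-D3(BJ)/def2-SVP in the gas phase, came out 3.7 kcal/mol too large.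

The substituted carbon at substituted nitrogen path is favoured over the substituted carbon at terminal nitrogen path, of the paths computed, and the barrier in electronic energy above the separated molecules at ωB97M-V/def2-TZVP//B3LYP-D3(BJ)/def2-SVP in the gas phase of the substituted carbon at substituted nitrogen path lies 2.5 kcal/mol below that of the substituted carbon at terminal nitrogen path. What about the far end of each path, the finished ring? The reaction energy in electronic energy between the separate, relaxed molecules of the two sides at ωB97M-V/def2-TZVP//B3LYP-D3(BJ)/def2-SVP in the gas phase on the substituted carbon at substituted nitrogen path, -70.0 kcal/mol, is higher than that on the substituted carbon at terminal nitrogen path, -72.2 kcal/mol.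

Now look at the two transition states themselves, where the new bonds are still forming. By bond order is meant the Wiberg bond order in the IAO basis, by charge the IAO charge, at B3LYP-D3(BJ)/def2-SVP. The transition state is early in both paths. How far has each new bond come? N4-C9 stands at 18% of its change in bond order at the transition state of the substituted carbon at substituted nitrogen path, and N5-C8 stands at 27% of its change in bond order. On the other path, N4-C8 stands at 23% of its change in bond order at the transition state of the substituted carbon at terminal nitrogen path, and N5-C9 stands at 22% of its change in bond order. N4-C8 and N5-C9 are about equally far along at the transition state of the substituted carbon at terminal nitrogen path.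

Next come the charges on the reacting atoms at these two saddle points. The charge on N5 at the transition state of the substituted carbon at terminal nitrogen path, -0.13 e, and that at the transition state of the substituted carbon at substituted nitrogen path, -0.13 e, are about the same. For the remaining atoms, the calculation has N4 with a charge of -0.19 e at the transition state of the substituted carbon at substituted nitrogen path, C9 with a charge of -0.01 e and C8 with a charge of -0.19 e. Beside them stand N4 with a charge of -0.17 e at the transition state of the substituted carbon at terminal nitrogen path, C8 with a charge of -0.17 e and C9 with a charge of -0.04 e.

Finally, take the two barriers once more: the barrier in electronic energy above the separated molecules at B3LYP-D3(BJ)/def2-SVP in the gas phase on the substituted carbon at terminal nitrogen path, 15.1 kcal/mol, is higher than that on the substituted carbon at substituted nitrogen path, 11.8 kcal/mol.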